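`CC(=O)O/[CH:1]=[CH:9]\[CH:3]=[CH2:5].FC[CH:2]=[O:7]`

Groups first. On the diene side the oxygen of the acetate ester sits on C1, and C5 is a bare methylene end. On the aldehyde side C2 carries the fluoromethyl group and is double-bonded to O7. The step as drawn is `CC(=O)O/[CH:1]=[CH:9]\[CH:3]=[CH2:5].FC[CH:2]=[O:7]>>CC(=O)O[C@H:1]1[CH:9]=[CH:3][CH2:5][O:7][C@H:2]1CF`. Two bonds form, C1-C2 and C5-O7, and the new ring of the product holds six atoms: C1, C9, C3, C5, O7 and C2. C9-C3 rises to a double bond, while C1-C9, C3-C5 and C2-O7 each drop to a single bond. The transition state is exo, and its reacting atoms form a ring of six. The step drawn here, read from left to right, is a hetero-Diels-Alder reaction of a diene with a heterodienophile.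

The forecaster reasoned that the oxygen on C1 would make C5 the nucleophilic end and that joining C1 to the carbonyl carbon C2 would run against that polarization. It also thought that a carbonyl partner without a catalyst would be sluggish because its carbon-oxygen pi bond is strong. For the overall energy, the forecaster reasoned that two pi bonds would be traded for two sigma bonds and a ring. It expected a downhill reaction, though less exothermic than an all-carbon one because of that strong carbonyl pi bond.

How high is the saddle point? For everything below, energies are given in electronic energy at ωB97M-V/def2-TZVP//B3LYP-D3(BJ)/def2-SVP in the gas phase and a barrier is counted from the separated molecules, unless something else is named. The calculation places the step at a barrier of 30.3 kcal/mol at ωB97M-V/def2-TZVP//B3LYP-D3(BJ)/def2-SVP in the gas phase, in electronic energy, above the separated molecules. The blind forecast of 29.0 kcal/mol for the barrier in electronic energy above the separated molecules at ωB97M-V/def2-TZVP//B3LYP-D3(BJ)/def2-SVP in the gas phase turned out 1.3 kcal/mol too low, which counts as a hit.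

Now the kind of energy, one rung at a time. Next comes a barrier of 32.9 kcal/mol at ωB97M-V/def2-TZVP//B3LYP-D3(BJ)/def2-SVP in the gas phase, in electronic energy with zero-point energy, above the separated molecules. After that stands a barrier of 31.6 kcal/mol at ωB97M-V/def2-TZVP//B3LYP-D3(BJ)/def2-SVP in the gas phase, in enthalpy, above the separated molecules. The free-energy rung brings a barrier of 47.3 kcal/mol at ωB97M-V/def2-TZVP//B3LYP-D3(BJ)/def2-SVP in the gas phase, in free energy (harmonic, 1 atm), above the separated molecules. Seen from the geometry level, the barrier, counted from the separated molecules, rises by 17.0 kcal/mol when free energy (harmonic, 1 atm) takes the place of electronic energy at B3LYP-D3(BJ)/def2-SVP in the gas phase.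

The treatment of low modes after Grimme places each vibration's entropy between that of a harmonic oscillator and that of a free rotor, the softer vibrations closer to the rotor, while zero-point energy and enthalpy stay harmonic. That treatment yields a barrier of 47.3 kcal/mol at ωB97M-V/def2-TZVP//B3LYP-D3(BJ)/def2-SVP in the gas phase, in free energy (low modes after Grimme, 1 atm), above the separated molecules. Changing the standard state brings a barrier of 45.4 kcal/mol at ωB97M-V/def2-TZVP//B3LYP-D3(BJ)/def2-SVP in the gas phase, in free energy (harmonic, 1 M), above the separated molecules. Both changes at once bring a barrier of 45.4 kcal/mol at ωB97M-V/def2-TZVP//B3LYP-D3(BJ)/def2-SVP in the gas phase, in free energy (low modes after Grimme, 1 M), above the separated molecules.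

Then the level of theory. Turning to the functionals, keeping the structures of the saddle point and of the minima on both sides as B3LYP-D3(BJ)/def2-SVP gave them, the barrier in electronic energy above the separated molecules in the gas phase is 23.4 kcal/mol at B3LYP-D3(BJ)/def2-SVP, 28.1 kcal/mol at M06-2X/6-311+G(d,p), 27.8 kcal/mol at ωB97X-D/def2-SVP and 30.3 kcal/mol at ωB97M-V/def2-TZVP. Taking them one at a time, from B3LYP-D3(BJ)/def2-SVP to M06-2X/6-311+G(d,p)//B3LYP-D3(BJ)/def2-SVP the barrier, counted from the separated molecules, rises by 4.7 kcal/mol; both barriers are in electronic energy in the gas phase. From B3LYP-D3(BJ)/def2-SVP to ωB97X-D/def2-SVP//B3LYP-D3(BJ)/def2-SVP the barrier, counted from the separated molecules, rises by 4.4 kcal/mol; both barriers are in electronic energy in the gas phase.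

The step ends in the ring `CC(=O)O[C@H]1C=CCO[C@H]1CF`. The calculation finds a reaction energy of -29.4 kcal/mol at ωB97M-V/def2-TZVP//B3LYP-D3(BJ)/def2-SVP in the gas phase, in electronic energy, between the separate, relaxed molecules of the two sides. The blind forecast of -18.0 kcal/mol for the reaction energy in electronic energy between the separate, relaxed molecules of the two sides at ωB97M-V/def2-TZVP//B3LYP-D3(BJ)/def2-SVP in the gas phase turned out 11.4 kcal/mol too high. The path has a reaction energy of -25.4 kcal/mol at ωB97M-V/def2-TZVP//B3LYP-D3(BJ)/def2-SVP in the gas phase, in electronic energy, between the minima at the two ends of the path. The geometry level gives a reaction energy of -20.9 kcal/mol at B3LYP-D3(BJ)/def2-SVP in the gas phase, in electronic energy, between the minima at the two ends of the path.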